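The first thing the forecaster looked at was the drawn step: `C/[C:9](=[CH:3]/[C:2](c1ccc(C#N)cc1)=[O:7])[O:5][CH:1]=O>>C[C:9](/[CH:3]=[C:2](/c1ccc(C#N)cc1)[O:7][CH:1]=O)=[O:5]`. It reasoned that the formyl carbon C1 would migrate from O5 to O7 across the bridge of three carbons. The step drawn here, read from left to right, is a 1,5-shift of an acyl group between the two oxygens of an enol ester of a 1,3-dicarbonyl compound.

What does the drawing itself settle? On the left, C1 carries a double-bonded oxygen and is joined to O5. O5 is bonded to C9, which also bears the methyl group and is double-bonded to C3. C3 is joined to C2, and C2 bears the aryl ring with its cyano group and is double-bonded to O7. On the right, O7-C1 forms and O5-C1 breaks. C2-C3 and C9-O5 each rise to a double bond, and O7-C2 and C3-C9 each drop to a single bond.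

The drawing leaves open what the crossing looks like. The forecaster pictured O7 as the attacking atom and O5 as the departing one. It expected both oxygens to be partially bonded to C1 at the transition state. It reasoned that the aryl ring would lose some conjugation on passing from a ketone carbonyl to the double bond of the product. It expected the methyl ketone to take over the role of the carbonyl, and that the two ends would be closely balanced. The forecaster concluded that the transition state would be central.

What would the climb cost? The forecaster judged that formyl would resist very little as the smallest acyl group. It reasoned that the main price would fall on C1 because its carbonyl would have to lose double-bond character partway. It guessed the height of the barrier from that loss. It expected O7-C1 and O5-C1 to be stretched partial bonds at the transition state, and it guessed a length for each.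

Now the calculation. Does a saddle point connect the two ends at all? The search ends at a structure with a single imaginary frequency of 347i cm-1, and the path runs in one stage. Which motion does that mode carry? Here of the stretching of the two forming and breaking bonds in the imaginary mode, O7-C1 makes up 47%.

Unless something else is named, an energy here is an electronic energy at ωB97M-V/def2-TZVP on geometries from B3LYP-D3(BJ)/def2-SVP in the gas phase, and a barrier is counted from the minimum at the reactant end of the path.

How far apart do the two ends lie? The calculation arrives at a reaction energy in electronic energy between the minima at the two ends of the path at ωB97M-V/def2-TZVP//B3LYP-D3(BJ)/def2-SVP in the gas phase that comes to 0.6 kcal/mol.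

How tall is the obstacle between them? For this step the computed answer is an 11.9 kcal/mol barrier in electronic energy above the minimum at the reactant end of the path at ωB97M-V/def2-TZVP//B3LYP-D3(BJ)/def2-SVP in the gas phase. The blind forecast of 28.0 kcal/mol for the barrier in electronic energy above the minimum at the reactant end of the path at ωB97M-V/def2-TZVP//B3LYP-D3(BJ)/def2-SVP in the gas phase came out 16.1 kcal/mol too high.

Next come the two bonds at C1, beginning with the new one. What does it have to reach? The optimised structures give O7-C1 measuring 1.38 Å at the product end of the path. Then the geometry shows O7-C1 measuring 1.68 Å at the transition state. The forecast of 1.84 Å for O7-C1 came out 0.16 Å too long.

The old bond needs the same check. Its starting point is O5-C1 measuring 1.37 Å at the reactant end of the path. Next comes O5-C1 measuring 1.69 Å at the transition state. The forecast of 1.88 Å for O5-C1 came out 0.19 Å too long.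

What do lengths leave open? They leave open how much of each bond is present. The charges are IAO charges and the bond orders are of Wiberg's kind, in the IAO basis, at B3LYP-D3(BJ)/def2-SVP.

The two bonds at C1 appear as O7-C1 with a bond order of 0.53 at the transition state and O5-C1 with a bond order of 0.52. Across the bridge the structure has C2-C3 with a bond order of 1.35, O7-C2 with a bond order of 1.35 and C3-C9 with a bond order of 1.35. The carbon-oxygen bond at the far end shows C9-O5 with a bond order of 1.39.

And the charges on the three atoms that trade the bond? The migrating carbon starts as C1 with a charge of 0.42 e at the reactant end of the path and appears next as C1 with a charge of 0.42 e at the transition state. The receiving oxygen starts as O7 with a charge of -0.43 e at the reactant end of the path and appears next as O7 with a charge of -0.37 e at the transition state. The departing oxygen starts as O5 with a charge of -0.32 e at the reactant end of the path and appears next as O5 with a charge of -0.36 e at the transition state.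

One question remains: how far has each bond come? O7-C1 has made 53% of its change in bond order, and O5-C1 has made 49% of its change in bond order. On average the two forming and breaking bonds stand at 51% of their change in bond order, with a synchronicity of 0.97 at the transition state. O7-C1 and O5-C1 are about equally far along at the transition state.

As for the look of the saddle point, the blind forecast that the transition state would be central holds: the transition state is central.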